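`CCC[N+:5](=[CH2:9])[B-:2](F)(F)[CH2:8]/[CH:7]=[CH:3]/C>>CCC[N:5]([CH2:9][C@H:3](C)[CH:7]=[CH2:8])[B:2](F)F`

`CC(C)[N+:5](=[CH2:9])[B-:2](F)(F)[CH2:8]/[CH:7]=[CH:3]/C>>CC(C)[N:5]([CH2:9][C@H:3](C)[CH:7]=[CH2:8])[B:2](F)F`

Read from left to right, both reactions drawn here are of one class: each is a transfer of the allyl group from boron to the imine carbon within the adduct of an allylborane with an imine, over a ring of six, giving an aminoborane.

The single change between the two structures is the group on N5: the propyl member carries a propyl group there, the isopropyl member an isopropyl group. All other atoms of the two reactants are drawn alike. In each reactant, N5 bears a formal positive charge and B2 a formal negative charge. N5 is double-bonded to the methylene carbon C9 and single-bonded to B2. B2 also holds two fluorine atoms and the methylene carbon C8. C8 is joined to C7, and a double bond links C7 to C3, which bears a methyl group. In both reactions the C3-C9 bond forms and the C8-B2 bond breaks. In the same step, C7-C8 rises to a double bond, while C3-C7 and N5-C9 each drop to a single bond. Going round the ring of six, the atoms are B2, N5, C9, C3, C7 and C8. The varied group is attached directly to N5, a ring atom, and none of the group's own bonds changes. In each product, a neutral N5 holds the varied group, C9 and a neutral B2 bearing two fluorine atoms. C9 links N5 to C3, and C3 carries the methyl group and a vinyl group made up of C7 and C8.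

Gaps of 1.0 kcal/mol or less are left uncalled; both members' barriers are counted from the reactant at its lowest located minimum; the geometries come from B3LYP-D3(BJ)/def2-SVP for both levels; all barriers here are electronic energies in the gas phase.

At B3LYP-D3(BJ)/def2-SVP one finds a barrier of 5.9 kcal/mol for the propyl member and of 7.5 kcal/mol for the isopropyl member: the two lie 1.6 kcal/mol apart, and the propyl member has the lower barrier.

For the propyl member the barrier at B3LYP-D3(BJ)/def2-TZVP is 7.4 kcal/mol, for the isopropyl member it is 9.0 kcal/mol: the propyl member has the lower barrier, by 1.6 kcal/mol.

Going from B3LYP-D3(BJ)/def2-SVP to B3LYP-D3(BJ)/def2-TZVP, the barrier of the propyl member moves by +1.5 kcal/mol, that of the isopropyl member by +1.5 kcal/mol: taken as the isopropyl member's barrier less the propyl member's, the gap is +1.6 kcal/mol before the change and after, the same to the tenth.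

Across 182 counted pairs of 134 reactions in this class, a single barrier moves by a median of 1.4 kcal/mol, the gap of a pair by a median of 0.2 kcal/mol, signs left aside; eight of ten gaps stay within 0.5 kcal/mol; taken over the 117 pairs whose gap is called at B3LYP-D3(BJ)/def2-SVP: the same order at B3LYP-D3(BJ)/def2-TZVP in 109, the other order in none, too close to call in 8; this pair is one of those counted.

As for a further pair of this class, take the gap at B3LYP-D3(BJ)/def2-SVP as the estimate of the gap at B3LYP-D3(BJ)/def2-TZVP, usually to within 0.5 kcal/mol; a barrier by itself moves by 1.4 kcal/mol in the median, at least twice as far as a gap (0.2 kcal/mol); what is counted is what the change of level does to a pair's gap, not the error of either level.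

Worked on this pair: a move of 0.0 kcal/mol, within the allowance of 0.5 kcal/mol; the propyl member has the lower barrier at B3LYP-D3(BJ)/def2-SVP and at B3LYP-D3(BJ)/def2-TZVP alike: the order holds.

How often such an estimate holds was counted on some computed cases of the class; for further cases it may hold less often.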